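I have the step in front of me: `c1cccc(-c2ccsc2[CH:7]=[O:2])c1C.[C:8]1([N:10]2CCC[C@H]2[C:9]([OH:5])=O)=[CH:1]CCCC1>>c1c(C)c(ccc1)-c1c([C@@H:7]([C@@H:1]2/[C:8](CCCC2)=[N+:10]2/CCC[C@H]2[C:9]([O-:5])=O)[OH:2])scc1`. I read the groups around the reacting atoms. The aldehyde carbon C7 sits on a thiophene ring, on the carbon next to sulfur. The neighbouring ring carbon carries a methylphenyl group. C7 bears O2. C1 is the alkene carbon of the cyclohexene ring that has one hydrogen. C8, the other alkene carbon, carries N10. N10 belongs to the proline ring. On that ring, next to N10, sits the carboxylic acid: C9, with O5 bearing H5.

Now the changes as drawn. C7-C1 forms. O2-H5 forms. H5-O5 breaks. C8-C1 turns into a single bond. N10-C8 becomes a double bond. C7-O2 becomes a single bond. In the product, N10 carries a positive charge and O5 a negative one. The step is an addition of a proline enamine to an aldehyde.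

How high is the barrier of this step? What happens to that number when the kind of energy changes? From where is it counted?

I turn to energies: counting starts at the separate molecules, in gas-phase electronic energy, except where stated. OrbMol v2 (a neural network potential) produced the energies and coordinates. I commit to the plain number. The step has a barrier of 7.7 kcal/mol, in electronic energy, above the isolated molecules. A single initial conformer underlies the barrier.

On to the second kind of energy. The treatment of low modes after Grimme gives each vibration an entropy between that of a harmonic oscillator and that of a free rotor, the softer the vibration, the closer to the rotor, while zero-point energy and enthalpy stay harmonic. With that in place, the barrier counted from the isolated molecules grows by 15.9 kcal/mol as free energy (1 atm, 298 K, low modes after Grimme) is used instead of electronic energy. I write down a barrier of 23.6 kcal/mol, in free energy, above the separate molecules.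

Now the zero of the count. Two partners offer two zeros. From the complex of the two partners the electronic barrier is 12.9 kcal/mol higher than from the isolated molecules. I note a barrier of 20.6 kcal/mol, in electronic energy, above the two partners' complex. The same zero carries a barrier of 21.0 kcal/mol, in free energy, above the partners' complex.

And where does the step lead? It has a reaction energy of 9.2 kcal/mol, in electronic energy, from the first minimum to the last (from the complex, not from the isolated molecules). The potential stands in for ωB97M-V/def2-TZVPD. The energy of the saddle point was lowered by three tenths of a kcal/mol, a shift fitted to DFT on related steps.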